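The question: which bonds change in `C[C:7](=[O:5])[O:2][CH2:3][C@@H:6](C)C=O>>C[C:7]([OH:5])=[O:2].C[C:6](C=O)=[CH2:3]`, and what does the barrier of this step come to?

The reacting atoms of `C[C:7](=[O:5])[O:2][CH2:3][C@@H:6](C)C=O` lie in two parts joined through O2. On one side stands an acetyl group: C7 carries a methyl group, a double bond to O5 and a single bond to O2. On the other side O2 is bonded to the methylene carbon C3, and C3 is bonded to C6. C6 is a stereocentre and bears H6, a methyl group and a formyl group. The formyl group and both methyl groups keep all their own bonds in this step.

As drawn, from left to right, this step is an ester pyrolysis (syn elimination of an acid from a carboxylic or carbonic ester).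

The one reactant gives two molecules, `C[C:7](=[O:2])[OH:5]` and `[CH2:3]=[C:6](C)C=O`. Two bonds break: C3-O2, which joins the ester oxygen to the methylene carbon, and H6-C6, which holds the hydrogen on the carbon that bears the formyl group. One bond forms: H6-O5, so the hydrogen ends up on the oxygen that is the carbonyl oxygen of the reactant. Three further bonds change their order. C7-O5 drops to a single bond, O2-C7 rises to a double bond, and C6-C3 rises to a double bond.

New in the acid is the hydroxyl group on C7, with O2 as its carbonyl oxygen. New in the other product is the methylene end C3, double-bonded to C6, which still bears its methyl and formyl groups and is a stereocentre no longer. At the saddle point the reacting atoms form a ring of six atoms, running H6, O5, C7, O2, C3, C6, and in this transition state the carbonyl of the formyl group is s-cis to the forming C6-C3 double bond.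

Both barriers count from the reactant at its lowest located minimum, at B3LYP-D3(BJ)/def2-SVP, with geometries and harmonic frequencies of that level, as an ideal gas at 298.15 K and 1 atm; in this class one molecule passes through the saddle point.

From electronic to Gibbs free energy a barrier adds three changes: zero-point energy, thermal enthalpy, and entropy times minus the temperature.

This reaction's barrier: 37.6 kcal/mol in electronic energy, 34.4 kcal/mol in free energy; the correction is -3.2 kcal/mol.

Over 208 counted reactions of the class: a median of -4.8 kcal/mol, -5.8 kcal/mol to -3.8 kcal/mol for four in five; here it lies over that range.

For a further reaction of the class: its electronic barrier less 4.8 kcal/mol, margin 1.0 kcal/mol: enough in at least four of five counted reactions.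

What the median correction gives here, 32.8 kcal/mol, misses the computed 34.4 kcal/mol by 1.6 kcal/mol: outside the margin.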